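We start at the reactant end of the path, with the step as drawn: `C[C:3]([C-:7](C#N)[N+:8](C(F)F)=[CH2:5])=[O:2]>>C[C:3]1=[C:7](C#N)[N:8](C(F)F)[CH2:5][O:2]1`. Take the left-hand side atom by atom. You see C7 with the formal negative charge; it carries a cyano group and is bonded to C3 and to N8. C3 carries a methyl group and a double bond to O2. N8 has the formal positive charge, carries a difluoromethyl group and stands in a double bond to the methylene carbon C5. Now trace the open chain O2, C3, C7, N8, C5, and you will find O2 and C5 at its two ends.

The step drawn here, read from left to right, is a ring closure of an acyl azomethine ylide to a 4-oxazoline.

A word on the yardstick for bonds: the bond orders are of Wiberg's kind, in the IAO basis.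

Now read the right-hand side. The molecule there holds a five-membered ring, and it carries no formal charge. Go round the ring and you meet O2, C3, C7, N8 and C5. N8 has three single bonds, to C7, to C5 and to the difluoromethyl group. C7 keeps its cyano group and C3 its methyl group. C5 is a methylene carbon on both sides of the arrow. One bond forms: C5-O2. N8-C5 drops to a single bond. C3-O2 drops to a single bond. C7-C3 rises to a double bond.

Now to the path itself, and a convention for it: unless something else is named, an energy here is an electronic energy at B3LYP-D3(BJ)/def2-SVP in the gas phase and a barrier is counted from the minimum at the reactant end of the path. Put your eye on the gap between C5 and O2. Once 2% of the stretch of the path in which the bonds change lies behind, the electronic energy at B3LYP-D3(BJ)/def2-SVP in the gas phase has come to 3.8 kcal/mol above the minimum at the reactant end of the path; C5-O2 measures 2.50 Å (bond order 0.15).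

Where does the transition state lie? The transition state lies at 37% of the stretch of the path in which the bonds change. How far has C5-O2 come at that saddle point? At the transition state the forming bond stands at 22% of its change in bond order; under 40% counts as early and over 60% as late, so it is early; the per cent of the stretch measures something else, the place on the way. How high is the climb? The calculation gives a barrier of 4.6 kcal/mol at B3LYP-D3(BJ)/def2-SVP in the gas phase, in electronic energy, above the minimum at the reactant end of the path. Beside it stands a barrier of 3.1 kcal/mol at ωB97M-V/def2-TZVP//B3LYP-D3(BJ)/def2-SVP in the gas phase, in electronic energy, above the minimum at the reactant end of the path. The path has a single stage.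

At which point of the stretch is C5-O2 midway through its change? C5-O2 reaches half of its change at 62% of the stretch of the path in which the bonds change. Turn back to C5-O2 and look again. Once 76% of the stretch of the path in which the bonds change lies behind, the electronic energy at B3LYP-D3(BJ)/def2-SVP in the gas phase has come to 2.0 kcal/mol below the minimum at the reactant end of the path; C5-O2 measures 1.78 Å (bond order 0.66). At 76% of that stretch the path is not yet at its end: the energy there lies 13.0 kcal/mol above the minimum at the product end of the path. For the step as drawn, the calculation finds a reaction energy of -15.0 kcal/mol at B3LYP-D3(BJ)/def2-SVP in the gas phase, in electronic energy, between the minima at the two ends of the path. This step's reaction energy is better taken from ωB97M-V/def2-TZVP, which on the same geometries gives -22.1 kcal/mol.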